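Question: how high is the barrier for the ring closure of `[CH2:7]=[CH:8]/[CH:3]=[CH:5]/OC` with `C=CC(=O)[CH:2]=[CH2:4]`, and on what does the quoted number depend?

Read the structures as drawn. In the diene a methoxy group sits on C5, and C7 is an unsubstituted methylene end. In the ketone C2 is bonded to the carbonyl carbon and C4 is a methylene end; the second vinyl group on the carbonyl takes no part. The new bonds C7-C4 and C5-C2 form, and the reacting atoms make a ring of six at an endo transition state. In the product `C=CC(=O)[C@@H]1CCC=C[C@@H]1OC` the methoxy group and the acyl group stand on neighbouring ring carbons.

The forecaster reasoned that the methoxy group would push electrons into the diene while the carbonyl would pull them from C2 and C4. It reasoned that this pairing should bring the barrier below that of unsubstituted partners. For the reaction energy the forecaster argued that turning two pi bonds into two sigma bonds should release energy, but that lost conjugation on both partners should take some of it back.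

An energy needs its convention: the level is ωB97M-V/def2-TZVP//B3LYP-D3(BJ)/def2-SVP in the gas phase and the energies are given in electronic energy, unless something else is named; a barrier is counted from the separated molecules. For this saddle point the calculation gives a barrier in electronic energy above the separated molecules at ωB97M-V/def2-TZVP//B3LYP-D3(BJ)/def2-SVP in the gas phase that comes to 12.7 kcal/mol. On that height, the blind forecast of 13.0 kcal/mol for the barrier in electronic energy above the separated molecules at ωB97M-V/def2-TZVP//B3LYP-D3(BJ)/def2-SVP in the gas phase was 0.3 kcal/mol too high, which counts as a hit. The product side comes out with a reaction energy in electronic energy between the separate, relaxed molecules of the two sides at ωB97M-V/def2-TZVP//B3LYP-D3(BJ)/def2-SVP in the gas phase that comes to -41.6 kcal/mol. The blind forecast of -35.0 kcal/mol for the reaction energy in electronic energy between the separate, relaxed molecules of the two sides at ωB97M-V/def2-TZVP//B3LYP-D3(BJ)/def2-SVP in the gas phase was 6.6 kcal/mol too high.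

Now keep the geometries and change the level only. Side by side, the barrier in electronic energy above the separated molecules in the gas phase, always with the saddle point and the minima on both sides as optimised at B3LYP-D3(BJ)/def2-SVP, comes to 5.2 kcal/mol at B3LYP-D3(BJ)/def2-SVP, 15.5 kcal/mol at B3LYP/6-31G(d), 9.8 kcal/mol at M06-2X/6-311+G(d,p), 11.4 kcal/mol at M06-2X/def2-TZVP and 12.7 kcal/mol at ωB97M-V/def2-TZVP. Against the geometry's own level, going from B3LYP-D3(BJ)/def2-SVP to B3LYP/6-31G(d)//B3LYP-D3(BJ)/def2-SVP, in electronic energy in the gas phase, raises the barrier, counted from the separated molecules, by 10.4 kcal/mol. With the other functional, going from B3LYP-D3(BJ)/def2-SVP to M06-2X/6-311+G(d,p)//B3LYP-D3(BJ)/def2-SVP, in electronic energy in the gas phase, raises the barrier, counted from the separated molecules, by 4.6 kcal/mol. Finally, going from B3LYP-D3(BJ)/def2-SVP to M06-2X/def2-TZVP//B3LYP-D3(BJ)/def2-SVP, in electronic energy in the gas phase, raises the barrier, counted from the separated molecules, by 6.3 kcal/mol.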